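Which bonds have to be made and broken in this step, and what does its barrier tell us about a next step of the same class?

Let us take the reaction as drawn: `[CH2:1]=[NH+:3][CH2-:9].CC(C)O[CH:6]=[C:2](C)C>>CC(C)O[C@@H:6]1[CH2:9][NH:3][CH2:1][C:2]1(C)C`. Two bonds have to be made, C1-C2 and C9-C6, and no bond breaks as drawn.

The step drawn here, read from left to right, is a 1,3-dipolar cycloaddition of an azomethine ylide to an alkene.

Now look at each partner in turn. In `[CH2:1]=[NH+:3][CH2-:9]`, C1 is a methylene carbon joined by a double bond to N3. N3 bears one hydrogen and the positive charge, and it is also joined to C9, a methylene carbon that bears the negative charge. In `C[C:2](C)=[CH:6]OC(C)C`, C2 and C6 are the two carbons of the double bond. C2 bears two methyl groups, and C6 bears one hydrogen and the isopropoxy group, attached through its oxygen.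

The double bond C1-N3 drops to a single bond, and the double bond C2-C6 drops to a single bond. The product, `CC(C)O[C@@H:6]1[CH2:9][NH:3][CH2:1][C:2]1(C)C`, has a new five-membered ring containing nitrogen and carrying no formal charges: N3 is a neutral amine nitrogen with one hydrogen, C2 is a ring carbon with two methyl groups, and C6 is a stereocentre with its hydrogen and isopropoxy group.

Electronic energies in the gas phase, barriers from the separated molecules; both levels on geometries from B3LYP-D3(BJ)/def2-SVP.

From B3LYP-D3(BJ)/def2-SVP to ωB97M-V/def2-TZVP this step's barrier goes from 2.4 kcal/mol to 4.7 kcal/mol: by +2.3 kcal/mol.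

The median move among 170 steps of its class computed alike is +3.7 kcal/mol; eight of ten moves range from +2.4 kcal/mol to +5.0 kcal/mol: this step lies under the lower end of that span.

The ωB97M-V/def2-TZVP barrier of a next step computed alike is estimated from its B3LYP-D3(BJ)/def2-SVP barrier by adding the class's median, and 1.3 kcal/mol is the allowance: the sum lay that near in eight of ten or more of the steps counted.

This step's own barriers, 2.4 kcal/mol at B3LYP-D3(BJ)/def2-SVP and 4.7 kcal/mol at ωB97M-V/def2-TZVP, differ by 2.3 kcal/mol; counting the median in, the sum is 6.1 kcal/mol, the distance 1.4 kcal/mol: outside the allowance.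

This step is not among the 170 steps counted.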